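The bonds that have to be made and broken lie between the labelled atoms of `C[CH:1]=[O:2].C/[N:6]=[CH:5]/C>>C[N:6]1[C@H:1](C)[O:2][C@H:5]1C`. Sorted by what happens to the bonds, this step stands with steps that start from two molecules, from a public data set, recomputed alike, in which likewise a carbon-nitrogen bond forms, a carbon-oxygen bond forms, a carbon-nitrogen double bond becomes a single bond and a carbon-oxygen double bond becomes a single bond. Membership goes by the changing bonds and by which of them share an atom, not by what else the molecules bear; the largest member has 9 non-hydrogen atoms.

N6-C1 and C5-O2 are the two bonds that form, joining the nitrogen of the imine to the carbon of the aldehyde and the oxygen of the aldehyde to the carbon of the imine. Acetaldehyde supplies C1 and O2: C1 carries a methyl group and a hydrogen and is doubly bonded to O2, which has no other substituent. The imine supplies C5 and N6: C5 likewise carries a methyl group and a hydrogen and is doubly bonded to N6, and N6 carries a methyl group of its own. These two methyl groups of the imine are drawn on opposite sides of its double bond. Both molecules are neutral and open-chain. C1-O2 drops to a single bond, and C5-N6 drops to a single bond. At the saddle point the reacting atoms form a ring of four. The product holds a new four-membered ring in which O2 and N6 stand opposite each other. Each of C1 and C5 now bears O2, N6, a methyl group and a hydrogen and is drawn as a stereocentre; N6 bears three carbon substituents, and O2 bears two.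

The geometries come from B3LYP-D3(BJ)/def2-SVP; the barriers, electronic energies in the gas phase, count from the separated molecules. 43.2 kcal/mol at M06-2X/def2-TZVP, 42.0 kcal/mol at ωB97M-V/def2-TZVP: this step's barrier moves by -1.2 kcal/mol between the two. The class's own record, 88 steps computed alike: a median move of -1.5 kcal/mol, eight of ten from -2.3 kcal/mol to -0.9 kcal/mol: this step lies inside that span. Take the barrier at M06-2X/def2-TZVP of a next step computed alike and add the median of its class; the barrier at ωB97M-V/def2-TZVP should lie within 0.8 kcal/mol of that: of the steps counted, eight of ten or more bear that out. With nothing added this step's barriers at M06-2X/def2-TZVP and at ωB97M-V/def2-TZVP lie 1.2 kcal/mol apart; the sum with the median, 41.7 kcal/mol, is 0.3 kcal/mol off, within the allowance. The 88 steps counted include this step.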